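`Cc1nc(N/N=C/c2ccc(Cl)cc2Cl)sc1[C:6](C)=[O:4].[RuH2:1]<-1<-2(<-[P](CC[NH:3]1CC[P]2(C)C)(C)C)<-[C-]#[O+]`

The dichlorophenyl hydrazone and the methylthiazole ring look the same on both sides of this step, and the unnamed hydride stays on Ru1 throughout. We put the whole step on the board, a ruthenium pincer hydride beside an acetylthiazole ketone: `Cc1nc(N/N=C/c2ccc(Cl)cc2Cl)sc1[C:6](C)=[O:4].[RuH2:1]<-1<-2(<-[P](CC[NH:3]1CC[P]2(C)C)(C)C)<-[C-]#[O+]>>Cc1nc(N/N=C/c2ccc(Cl)cc2Cl)sc1[C@@H:6](C)[O-:4].[RuH+:1]<-1<-2(<-[C-]#[O+])<-[NH:3](CC[P]1(C)C)CC[P]2(C)C`

The change drawn is a hydride transfer from ruthenium to a carbonyl carbon, which gives an ion pair. We keep that picture in front of us as we go. A neural network potential named OrbMol v2 supplied both geometries and energies. Now we read the metal. In the starting complex Ru1 bears carbon monoxide and an amine pincer with two dimethylphosphino arms. Each arm forms a five-membered ring with Ru1 and N3, and N3 carries H3. On the ketone, C6 bears a methyl group and the thiazole ring, with O4 doubly bonded to it.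

Which atoms move? In the drawing C6-H1 forms while Ru1-H1 breaks. In the end form, C6 is a stereocentre carrying the former H1, O4, the methyl group and the thiazole ring, O4 is an alkoxide, and the metal bears a positive charge.

The drawing leaves us some questions. Do the partners meet before the hydride leaves the metal? The two molecules form a single complex at the start. Does H3 travel as well? H3 stays on N3, and at the end it holds O4 in an ion pair, and its own move was not followed. Does H1 part from the metal entirely? The drawing omits it, but at the end H1 is still held by Ru1 as well.

Now we turn to the shape. No bond lengths are given for the start and the end, as too few were checked. We read the travelling hydrogen first. C6-H1 stands at 1.60 Å at the top, and Ru1-H1 reads 1.77 Å at the top. At the top the angle Ru1-H1-C6 comes to 147°. Next we look at the ketone and the amine. At the top O4-C6 stands at 1.26 Å. O4···H3 is 1.73 Å at the top, and N3-H3 is 1.04 Å at the top. The angle N3-H3-O4 is 163° at the top. Ru1-N3 is 2.18 Å at the top.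

Then we write the energies beside the three points. OrbMol v2 approximates ωB97M-V/def2-TZVPD, and a small network taught at this level on similar steps corrected the electronic energies. Zero-point energy is missing from the electronic energies, and a hydrogen moves in this step. Counting starts at the starting form, in gas-phase electronic energy. The path passes through a saddle point 9.5 kcal/mol above the start. A single arrangement and conformer of the partners was followed, and a lower one may exist. The end lies 5.7 kcal/mol above the start, which leaves an activation barrier of 3.8 kcal/mol for the way back.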